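`Cc1c([c:3]([C:4]([NH:7][c:2]2[cH:5]ccc3c2nccc3)=[O:6])[cH:8]cc1)O`

The part that moves is the C4-N7 bond, the link between the carbonyl carbon and the amide nitrogen of this molecule: `Cc1c([c:3]([C:4]([NH:7][c:2]2[cH:5]ccc3c2nccc3)=[O:6])[cH:8]cc1)O`. No bond forms or breaks: this is a rotation around the carbon-nitrogen bond of an N-aryl amide. On the carbon side, C4 holds O6 and C3, a ring carbon of a phenol. The hydroxyl group sits on the ring atom beside C3, with a methyl group on the next ring atom, while C8, on the other side of C3, bears hydrogen. On the nitrogen side, N7 holds H7 and C2, a ring carbon of a quinoline. C2 stands between C5, which bears hydrogen, and the fusion carbon attached to the ring nitrogen. The hydroxyl group and the ring nitrogen thus both lie beside the amide unit, one on each side of it. The source of both geometries and energies is a neural network potential, OrbMol v2.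

The drawing leaves several matters open. Which group faces O6 at each end of the motion? Which way do the groups on N7 pass O6 at the top? Does the bond stretch during the turn? Does N7 stay in one plane with its neighbours, or does it fold? Do the rings hold their places, or do they turn along with the amide? And what does the passage cost?

Three points carry the account: the start, the saddle point and the end. At the start C2 stands on the side of O6, and at the end H7 does. The torsion angle O6-C4-N7-H7 is about 175° at the start, 70° in the transition state and about 15° at the end. At the start the torsion angle O6-C4-N7-C2 is about -5°, at the transition state -63°, at the end about -150°. At the saddle point both groups on N7 lean toward O6, one on each face of the carbonyl plane. The bond and the nitrogen come next. C4-N7 goes from 1.36 Å at the start to 1.43 Å in the transition state and to 1.37 Å at the end. At the saddle point the angle sum at N7 comes to about 345°; it is 360° at the start and 359° at the end. The rings follow. At the start the tilt about N7-C2, counted from flat, is about 0°, at the saddle point about 35°, at the end about 15°. A turn about C3-C4 comes with the motion, and the twist about C3-C4 (zero when flat) reads about 0° at the saddle point, against about 15° at the start and about 30° at the end.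

Only one of the two ways over the top was computed. The energies belong to that one path. Numbers mean gas-phase electronic energy, measured from the starting form, unless noted. The passage from the first form to the top costs a 14.5 kcal/mol barrier in electronic energy. One initial conformer lies behind the barrier. Counted from the start, the final form is 6.7 kcal/mol higher in electronic energy, and the final form faces a return barrier of 7.8 kcal/mol in electronic energy. OrbMol v2 imitates ωB97M-V in def2-TZVPD. The same passage carries a barrier of 14.2 kcal/mol in free energy (298 K, one atmosphere, low modes treated after Grimme), and in free energy at 298 K the end lies at 6.4 kcal/mol against the start.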